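Start with what is drawn. The nucleophile `[O-:7]O` carries its negative charge on O7, and O7 is bonded to a second oxygen that bears the hydrogen. The substrate `C=C[CH2:8][Cl:2]` has Cl2 on C8, a methylene carbon whose only carbon neighbour is a vinyl group. In this step O7-C8 forms and C8-Cl2 breaks, giving `C=CCOO` and free chloride.

From these structures one would expect an easy substitution. The forecaster reasoned that a primary carbon should leave the back side of C8 open to attack. It reasoned that the neighbouring vinyl group would stabilise the transition state through conjugation. The forecaster thought that the lone pairs on the adjacent oxygen should make O7 an unusually reactive nucleophile, and it reasoned that chloride would leave readily in a polar medium. The forecaster argued that these points should put the barrier toward the bottom of its usual range for anionic substitutions. For the reaction energy, the forecaster reasoned that the new carbon-oxygen bond should be stronger than the carbon-chlorine bond given up. It thought that chloride would be the weaker base, so the step was expected to release energy.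

Now for how high the hill is, and a word on convention: what follows is electronic energy at ωB97M-V/def2-TZVP on geometries from B3LYP-D3(BJ)/ma-def2-SVP (with p functions on hydrogen) in a conductor-like polarizable continuum model of acetonitrile wherever nothing else is named, with each barrier counted from the separated molecules; the geometries were optimised in that medium too. On that footing the saddle point stands as a 3.5 kcal/mol barrier in electronic energy above the separated molecules at ωB97M-V/def2-TZVP//B3LYP-D3(BJ)/ma-def2-SVP (with p functions on hydrogen) in a conductor-like polarizable continuum model of acetonitrile. On the height, the blind forecast of 12.0 kcal/mol for the barrier in electronic energy above the separated molecules at ωB97M-V/def2-TZVP//B3LYP-D3(BJ)/ma-def2-SVP (with p functions on hydrogen) in a conductor-like polarizable continuum model of acetonitrile came out 8.5 kcal/mol too high. The products side of the step shows a reaction energy in electronic energy between the separate, relaxed molecules of the two sides at ωB97M-V/def2-TZVP//B3LYP-D3(BJ)/ma-def2-SVP (with p functions on hydrogen) in a conductor-like polarizable continuum model of acetonitrile that comes to -43.5 kcal/mol. The blind forecast of -20.0 kcal/mol for the reaction energy in electronic energy between the separate, relaxed molecules of the two sides at ωB97M-V/def2-TZVP//B3LYP-D3(BJ)/ma-def2-SVP (with p functions on hydrogen) in a conductor-like polarizable continuum model of acetonitrile came out 23.5 kcal/mol too high.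

The same saddle point can be quoted in other kinds of energy. As the vibrational ground level comes in, going from electronic energy to electronic energy with zero-point energy at B3LYP-D3(BJ)/ma-def2-SVP (with p functions on hydrogen) in a conductor-like polarizable continuum model of acetonitrile moves the barrier, counted from the separated molecules, by 0.5 kcal/mol, which counts as about the same. The enthalpy of activation is the heat content of the transition state minus that of the starting molecules, thermal energy included. For this step, going from electronic energy to enthalpy at B3LYP-D3(BJ)/ma-def2-SVP (with p functions on hydrogen) in a conductor-like polarizable continuum model of acetonitrile moves the barrier, counted from the separated molecules, by 0.3 kcal/mol, which counts as about the same. The free energy is the next stop, and the calculation returns a 14.1 kcal/mol barrier in free energy (harmonic, 1 atm) above the separated molecules at ωB97M-V/def2-TZVP//B3LYP-D3(BJ)/ma-def2-SVP (with p functions on hydrogen) in a conductor-like polarizable continuum model of acetonitrile. With the soft vibrations handled differently, the result is a 14.5 kcal/mol barrier in free energy (low modes after Grimme, 1 atm) above the separated molecules at ωB97M-V/def2-TZVP//B3LYP-D3(BJ)/ma-def2-SVP (with p functions on hydrogen) in a conductor-like polarizable continuum model of acetonitrile. Changing the standard state as well leaves a 12.6 kcal/mol barrier in free energy (low modes after Grimme, 1 M) above the separated molecules at ωB97M-V/def2-TZVP//B3LYP-D3(BJ)/ma-def2-SVP (with p functions on hydrogen) in a conductor-like polarizable continuum model of acetonitrile.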